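Start with the groups around the reacting atoms in `CO[C:4](=[CH2:3])[O:2][CH2:1][C:7]#[C:6]CC(C)C>>CO[C:4]([CH2:3][C:6](CC(C)C)=[C:7]=[CH2:1])=[O:2]`. C4 carries the methoxy group and O2, and it is double-bonded to the methylene end C3. O2 is also bonded to the methylene carbon C1, which sits on the alkyne carbon C7. The other alkyne carbon, C6, carries a branched alkyl chain. At the transition state the reacting atoms C3, C4, O2, C1, C7 and C6 form a ring of six atoms. C3-C6 forms and O2-C1 breaks. C4-O2 rises to a double bond, and C3-C4 drops to a single bond. C1-C7 rises to a double bond, and C7-C6 drops to a double bond.

The step drawn here, read from left to right, is a propargyl Claisen-type [3,3]-sigmatropic rearrangement to an allene.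

From the structures one would expect the methoxy group on C4 to stabilise the developing carbonyl and ease the climb. The forecaster reasoned that the alkyne must bend and that an allene must be born, which should push the barrier up. For the overall energy, the forecaster reasoned that turning the C3-C4 double bond into the ester carbonyl would be strongly downhill. It judged that making the allene from the internal alkyne would cost energy and offset part of that gain. The forecaster concluded that the step would be clearly exothermic but moderated.

Now the height of the climb. The setting, unless another is named: electronic energy, ωB97M-V/def2-TZVP//B3LYP-D3(BJ)/def2-SVP, the gas phase, with a barrier measured from the minimum at the reactant end of the path. The saddle point stands at a barrier of 23.1 kcal/mol above the minimum at the reactant end of the path, in electronic energy at ωB97M-V/def2-TZVP//B3LYP-D3(BJ)/def2-SVP in the gas phase. Concerning that height, the blind forecast of 26.0 kcal/mol for the barrier in electronic energy above the minimum at the reactant end of the path at ωB97M-V/def2-TZVP//B3LYP-D3(BJ)/def2-SVP in the gas phase came out 2.9 kcal/mol too high.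

Next, the kinds of energy, one at a time. With zero-point energy counted, the saddle point stands at a barrier of 21.7 kcal/mol above the minimum at the reactant end of the path, in electronic energy with zero-point energy at ωB97M-V/def2-TZVP//B3LYP-D3(BJ)/def2-SVP in the gas phase. At the geometry's own level, at B3LYP-D3(BJ)/def2-SVP in the gas phase, electronic energy with zero-point energy in place of electronic energy lowers the barrier, counted from the minimum at the reactant end of the path, by 1.4 kcal/mol. Enthalpy places it at a barrier of 21.3 kcal/mol above the minimum at the reactant end of the path, in enthalpy at ωB97M-V/def2-TZVP//B3LYP-D3(BJ)/def2-SVP in the gas phase. The same comparison for this kind of energy reads differently: at B3LYP-D3(BJ)/def2-SVP in the gas phase, enthalpy in place of electronic energy lowers the barrier, counted from the minimum at the reactant end of the path, by 1.8 kcal/mol. In free energy the calculation has a barrier of 23.5 kcal/mol above the minimum at the reactant end of the path, in free energy (harmonic, 1 atm) at ωB97M-V/def2-TZVP//B3LYP-D3(BJ)/def2-SVP in the gas phase. The low-mode treatment brings a barrier of 22.6 kcal/mol above the minimum at the reactant end of the path, in free energy (low modes after Grimme, 1 atm) at ωB97M-V/def2-TZVP//B3LYP-D3(BJ)/def2-SVP in the gas phase.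

The standard state fixes the concentration or pressure to which every species is referred, and for a dissolved species that is a set concentration in place of a gas pressure. The molar standard state brings a barrier of 23.5 kcal/mol above the minimum at the reactant end of the path, in free energy (harmonic, 1 M) at ωB97M-V/def2-TZVP//B3LYP-D3(BJ)/def2-SVP in the gas phase. With the low-mode treatment as well, the entry is a barrier of 22.6 kcal/mol above the minimum at the reactant end of the path, in free energy (low modes after Grimme, 1 M) at ωB97M-V/def2-TZVP//B3LYP-D3(BJ)/def2-SVP in the gas phase.

Now the level of theory. The barrier in electronic energy above the minimum at the reactant end of the path in the gas phase, always with the saddle point and the minima on both sides as optimised at B3LYP-D3(BJ)/def2-SVP, comes to 18.6 kcal/mol at B3LYP-D3(BJ)/def2-SVP, 24.6 kcal/mol at M06-2X/def2-TZVP, 19.2 kcal/mol at PBE0-D3(BJ)/def2-TZVP, 22.6 kcal/mol at ωB97X-D/6-311+G(d,p) and 23.1 kcal/mol at ωB97M-V/def2-TZVP. Against the geometry's own level, going from B3LYP-D3(BJ)/def2-SVP to M06-2X/def2-TZVP//B3LYP-D3(BJ)/def2-SVP, in electronic energy in the gas phase, raises the barrier, counted from the minimum at the reactant end of the path, by 6.0 kcal/mol. For the next functional, going from B3LYP-D3(BJ)/def2-SVP to PBE0-D3(BJ)/def2-TZVP//B3LYP-D3(BJ)/def2-SVP, in electronic energy in the gas phase, moves the barrier, counted from the minimum at the reactant end of the path, by 0.6 kcal/mol: the two values count as about the same. And for the last comparison, going from B3LYP-D3(BJ)/def2-SVP to ωB97X-D/6-311+G(d,p)//B3LYP-D3(BJ)/def2-SVP, in electronic energy in the gas phase, raises the barrier, counted from the minimum at the reactant end of the path, by 4.0 kcal/mol.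

Where the step leads comes last. The path ends with a reaction energy of -39.8 kcal/mol between the minima at the two ends of the path, in electronic energy at ωB97M-V/def2-TZVP//B3LYP-D3(BJ)/def2-SVP in the gas phase. The geometry's level has a reaction energy of -40.4 kcal/mol between the minima at the two ends of the path, in electronic energy at B3LYP-D3(BJ)/def2-SVP in the gas phase. The blind forecast of -16.0 kcal/mol for the reaction energy in electronic energy between the minima at the two ends of the path at ωB97M-V/def2-TZVP//B3LYP-D3(BJ)/def2-SVP in the gas phase came out 23.8 kcal/mol too high.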